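`C[c:8]1[n:6][n:11][cH:4][n:3][n:10]1.CC(C)(C)[C:2]#[CH:1]>>CC(C)(C)[C:2]1=[CH:1][C@@H:4]2[N:11]=[N:6][C@@:8]1(C)[N:10]=[N:3]2`

`C[c:8]1[n:6][n:11][cH:4][n:3][n:10]1.C[Si](C)(C)[C:2]#[CH:1]>>C[Si](C)(C)[C:2]1=[CH:1][C@@H:4]2[N:11]=[N:6][C@@:8]1(C)[N:10]=[N:3]2`

The two reactions shown share their class: either one, taken from left to right as drawn, is a Diels-Alder reaction of an azine with an alkyne.

The tert-butyl member and the trimethylsilyl member share one left-hand partner: a six-membered ring of four nitrogen atoms and two carbon atoms, running C8, N6, N11, C4, N3, N10, with a methyl group on C8 and a hydrogen on C4. The second left-hand molecule in each is a terminal alkyne, with a hydrogen on C1 and the varied group on C2. The right-hand side of each reaction is one molecule. Two bonds form, C8-C2 and C4-C1, and C8 and C4 become bridgehead atoms joined by three bridges of two atoms each: C2-C1, N6-N11 and N10-N3. C2-C1 is a triple bond on the left and a double bond on the right. On the right, C8-N10, C8-N6, N3-C4 and N11-C4 are single bonds, while N10-N3 and N6-N11 are double bonds. No connection between two atoms is gone. The one group that is changed is the substituent on C2: tert-butyl, bound through carbon, in the tert-butyl member, and trimethylsilyl, bound through silicon, in the trimethylsilyl member. On both sides it sits directly on C2, an atom whose bonds change.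

Neither kind of energy has structures of its own: structures and harmonic frequencies are those of B3LYP-D3(BJ)/def2-SVP; for both members the reaction energy is taken between the separate, relaxed molecules of the two sides, right-hand side less left-hand side; neither the level nor the medium changes: each number is a reaction energy at B3LYP-D3(BJ)/def2-SVP in the gas phase; a difference of 1.0 kcal/mol or less is too close to call; above that, the lower reaction energy is the more negative or less positive one; each free energy is that of ideal gases at 1 atm and 298.15 K; two molecules end as one in both reactions: translation and rotation are given up for vibration, a loss of entropy that the free energy counts and the electronic energy does not.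

Taken in electronic energy, the reaction energy is -36.0 kcal/mol in the tert-butyl member's case and -35.8 kcal/mol in the trimethylsilyl member's, 0.2 kcal/mol from each other: no lower member is named.

In free energy the reaction energy of the tert-butyl member is -17.3 kcal/mol and that of the trimethylsilyl member -18.5 kcal/mol; the difference comes to 1.2 kcal/mol, and the lower value belongs to the trimethylsilyl member.

The difference, the trimethylsilyl member's reaction energy less the tert-butyl member's, is itself a reaction energy: that of a formal exchange, the trimethylsilyl member's reaction run forwards and the tert-butyl member's run backwards.

The tert-butyl member's reaction energy shifts by +18.7 kcal/mol between electronic energy and free energy; the trimethylsilyl member's shifts by +17.3 kcal/mol; the difference between the two changes by 1.4 kcal/mol, from +0.2 kcal/mol to -1.2 kcal/mol.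

Within the class (100 counted pairs from 84 reactions), the median sizes are 16.9 kcal/mol for the shift of a reaction energy and 1.0 kcal/mol for the change of a difference; in eight pairs out of ten the change stays at 1.6 kcal/mol or less; ranking is possible in electronic energy for 82 pairs: in free energy the ranking comes out the same in 77, opposite in none, too close to call in 5; this pair is one of the pairs counted for the class.

For one more pair from the class, take the difference as it stands in electronic energy and use that value in free energy: eight pairs out of ten stay within 1.6 kcal/mol; of the 82 ranked pairs the ranking survives in 77; single reaction energies are shifted at least twice as much, 16.9 kcal/mol against 1.0 kcal/mol in the median; the accuracy of the harmonic treatment is not what these counts test.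

The rule, applied to this pair, misses by 1.4 kcal/mol, within the 1.6 kcal/mol allowed; and a ranking is possible in free energy (the trimethylsilyl member lower) but not in electronic energy.

How often such an estimate holds was counted on some computed cases of the class; for further cases it may hold less often.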